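Bonds to make and break in `C1CC1/[CH:4]=[S+:9]/[O-:8].FC(F)(F)[C:2]#[CH:1]>>FC(F)(F)[C:2]1=[CH:1][C@@H:4](C2CC2)[S:9][O:8]1`: C4-C1 and O8-C2 are the two that form. No bond breaks outright as drawn. C4-S9 drops to a single bond, and the triple bond C1-C2 ends up as a double bond. The trifluoromethyl group stays on C2 and the cyclopropyl ring stays on C4. In the reactant as drawn, S9 carries a positive and O8 a negative formal charge, and in the product both atoms are neutral.

As drawn, from left to right, this step is a 1,3-dipolar cycloaddition of a sulfine (a thiocarbonyl oxide) to an alkyne.

The structures come from B3LYP-D3(BJ)/def2-SVP: the saddle point and the minima on both sides were optimised there, in the gas phase, and every other level below is a single point on those structures. At the saddle point the reacting atoms form a ring of five atoms. How high does that saddle point stand above the separated molecules, where does the product lie, and how far do those two numbers differ from level to level?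

Energies are given in electronic energy at B3LYP-D3(BJ)/def2-SVP in the gas phase, unless something else is named, and a barrier is counted from the separated molecules. For the step as optimised, the calculation finds a 9.6 kcal/mol barrier in electronic energy above the separated molecules at B3LYP-D3(BJ)/def2-SVP in the gas phase. The product side comes with a -68.1 kcal/mol reaction energy in electronic energy between the separate, relaxed molecules of the two sides at B3LYP-D3(BJ)/def2-SVP in the gas phase.

Note to self: the structures stay fixed from here on, and each entry is a new energy on those same structures. Same basis set and another functional come next.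

The first of these gives a 16.9 kcal/mol barrier in electronic energy above the separated molecules at B3LYP/def2-SVP//B3LYP-D3(BJ)/def2-SVP in the gas phase. Its product side has a -62.1 kcal/mol reaction energy in electronic energy between the separate, relaxed molecules of the two sides at B3LYP/def2-SVP//B3LYP-D3(BJ)/def2-SVP in the gas phase. As for the shift, in electronic energy in the gas phase, the change from B3LYP-D3(BJ)/def2-SVP to B3LYP/def2-SVP//B3LYP-D3(BJ)/def2-SVP raises the barrier, counted from the separated molecules, by 7.3 kcal/mol.

Keeping that basis set, the next entry is an 8.8 kcal/mol barrier in electronic energy above the separated molecules at PBE0-D3(BJ)/def2-SVP//B3LYP-D3(BJ)/def2-SVP in the gas phase, paired with a -75.6 kcal/mol reaction energy in electronic energy between the separate, relaxed molecules of the two sides at PBE0-D3(BJ)/def2-SVP//B3LYP-D3(BJ)/def2-SVP in the gas phase. Here the shift reads like this in my notes: in electronic energy in the gas phase, the change from B3LYP-D3(BJ)/def2-SVP to PBE0-D3(BJ)/def2-SVP//B3LYP-D3(BJ)/def2-SVP moves the barrier, counted from the separated molecules, by 0.7 kcal/mol, which counts as about the same.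

Now the functional of the optimisation with another basis set, where the structures yield a 9.6 kcal/mol barrier in electronic energy above the separated molecules at B3LYP-D3(BJ)/6-31G(d)//B3LYP-D3(BJ)/def2-SVP in the gas phase. Beside it stands a -66.4 kcal/mol reaction energy in electronic energy between the separate, relaxed molecules of the two sides at B3LYP-D3(BJ)/6-31G(d)//B3LYP-D3(BJ)/def2-SVP in the gas phase. For this pair, in electronic energy in the gas phase, the change from B3LYP-D3(BJ)/def2-SVP to B3LYP-D3(BJ)/6-31G(d)//B3LYP-D3(BJ)/def2-SVP moves the barrier, counted from the separated molecules, by 0.0 kcal/mol, which counts as about the same.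

Two levels remain, each with a functional and a basis set of its own. One of them carries an 18.9 kcal/mol barrier in electronic energy above the separated molecules at ωB97M-V/def2-TZVP//B3LYP-D3(BJ)/def2-SVP in the gas phase, paired with a -56.5 kcal/mol reaction energy in electronic energy between the separate, relaxed molecules of the two sides at ωB97M-V/def2-TZVP//B3LYP-D3(BJ)/def2-SVP in the gas phase. Its shift goes into the notes as well: in electronic energy in the gas phase, the change from B3LYP-D3(BJ)/def2-SVP to ωB97M-V/def2-TZVP//B3LYP-D3(BJ)/def2-SVP raises the barrier, counted from the separated molecules, by 9.4 kcal/mol.

The other carries a 17.0 kcal/mol barrier in electronic energy above the separated molecules at ωB97X-D/6-311+G(d,p)//B3LYP-D3(BJ)/def2-SVP in the gas phase, and with it comes a -63.9 kcal/mol reaction energy in electronic energy between the separate, relaxed molecules of the two sides at ωB97X-D/6-311+G(d,p)//B3LYP-D3(BJ)/def2-SVP in the gas phase. For this entry, in electronic energy in the gas phase, the change from B3LYP-D3(BJ)/def2-SVP to ωB97X-D/6-311+G(d,p)//B3LYP-D3(BJ)/def2-SVP raises the barrier, counted from the separated molecules, by 7.5 kcal/mol.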